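When these two ketenes join, `CCC(C)=[C:1]=[O:2].O=[C:4]=[CH:7]C(F)(F)F>>CC/C(C)=[C:1]1\[O:2][C:4](=O)[C@@H:7]1C(F)(F)F`, how far along its path does the saddle point lie, and where does that stand among steps of the same kind?

Two bonds have to be made, C7-C1 and C4-O2, and two double bonds have to become single: C7-C4 drops to a single bond and C1-O2 drops to a single bond. Nothing is cut outright, so every atom stays attached to all the neighbours it came with. As drawn, from left to right, this step is a [2+2] cycloaddition of two ketenes to a 4-alkylidene beta-lactone (the diketene type).

Now let us take the partners one at a time, reading from the left of the arrow. The ethyl methyl ketene is a chain of three atoms: a carbon that bears an ethyl group and a methyl group, then C1, then O2. C1 has a double bond on each side, one to that substituted carbon and one to O2. Of these two, only C1-O2 is on our list of changes; the other double bond stands in the product as drawn. The trifluoromethyl ketene runs from an unlabelled oxygen to C4 and on to C7. C4 likewise has a double bond on each side. C7 bears one hydrogen and a trifluoromethyl group.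

Next, see who meets whom. C1, the central carbon of the ethyl methyl ketene, is joined to C7, the end carbon of the trifluoromethyl ketene. O2, the oxygen of the ethyl methyl ketene, is joined to C4, the central carbon of the trifluoromethyl ketene.

The product holds a four-membered ring of three carbons and one oxygen. Walking round it, C1 is bonded to O2, O2 to C4, C4 to C7, and C7 back to C1. C4 keeps its unlabelled oxygen as a carbonyl group outside the ring. C1 keeps its double bond outward to the carbon with the ethyl and methyl groups. C7 now has four different neighbours, namely its hydrogen, the trifluoromethyl group, C1 and C4, and it is drawn as a stereocentre. O2 carries nothing beyond its two ring bonds. So the trifluoromethyl group sits directly on a reacting atom, C7, while the ethyl and methyl groups stand one atom out from C1.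

A bond's progress is the share made of its change in Wiberg bond order from end to end of the path; the energies, electronic, in the gas phase, at B3LYP-D3(BJ)/def2-SVP, count from the complex of the two partners. The barrier comes to 30.6 kcal/mol, the reaction energy to -26.1 kcal/mol. The saddle point in numbers: C7-C1 2.06 Å (bond order 0.39) and C4-O2 1.97 Å (bond order 0.30). On the mean the two forming bonds have come 34% of their way at the saddle point; the 251 steps of its class computed alike show a median of 33%, eight of ten between 26% and 44%: this step lies inside that span. Cut in two at their median reaction energy, -30.8 kcal/mol, these steps part so: the more downhill half has its saddle points at a median of 28%, the other half at 39%: in this class the bonds have come less far at the saddle points of the more downhill steps; this step is of the less downhill half. Three classes, computed alike and ordered by their median reaction energies, each with that median and, behind it, the median of how far the bonds have come at its saddle points: a Diels-Alder reaction, 3,848 steps: -34.9 kcal/mol, 35%; this step's class, 251 steps: -30.8 kcal/mol, 33%; a loss of carbon monoxide from a furan-2,3-dione to an alpha-oxoketene, 158 steps: +18.8 kcal/mol, 69%. In 97 of every 100 steps of this step's class the bond that stands in C7-C1's place is further along at the saddle point than the one in C4-O2's, in 0 the other way round; in 3 the two are level or no call can be made; for this step no call can be made. Eight of ten or more of the steps of this step's class keep within 11 points of its median; allow for as much on a next step of the class; less far the more downhill that next step is.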